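The bonds that have to be made and broken can be read from the labelled reaction `COC(=O)[c:5]1nc[cH:2][n:4][n:7]1.CCO[C:9]#[CH:6]>>CCO[c:9]1[c:5](C(=O)OC)nc[cH:2][cH:6]1.[N:4]#[N:7]`. As drawn, from left to right, this step is a Diels-Alder reaction of a triazine or pyridazine with an alkyne in which dinitrogen leaves in the same kinetic step. From the saddle point the path followed at this level leads down to the aromatic ring and dinitrogen and passes the bicyclic adduct's geometry without stopping at a minimum. Two carbon-carbon bonds form, C5-C9 and C2-C6, and two ring bonds of the triazine break, C5-N7 and N4-C2. The triazine `COC(=O)[c:5]1nc[cH:2][n:4][n:7]1` is a six-membered ring of three carbon and three nitrogen atoms. Its ring runs from C5 through N7, N4 and C2, then through an unlabelled carbon bearing one hydrogen and an unlabelled nitrogen, and back to C5. C5 and C2 stand opposite each other across this ring, and the neighbouring nitrogen atoms N7 and N4 link them on one side. C5 carries the methyl ester group, and C2 carries one hydrogen. The alkyne `[CH:6]#[C:9]OCC` is terminal: C9 carries the ethoxy group through its oxygen, and C6 carries one hydrogen. As drawn, the ethoxy-bearing C9 joins the ester-bearing C5, and C6 joins C2. What is new in the product `CCO[c:9]1[cH:6][cH:2]cn[c:5]1C(=O)OC` is a pyridine ring that contains C5-C9 and C2-C6, with the ethoxy group on C9 next to the ester on C5. The triple bond C9-C6 of the alkyne is drawn there as a ring bond. N4 and N7 make up the dinitrogen `[N:4]#[N:7]`, and N7-N4 is its triple bond. One level throughout, B3LYP-D3(BJ)/def2-SVP, gas phase, geometries and harmonic frequencies included; in this class two molecules meet at the saddle point; each barrier is taken from the separated molecules. To the electronic barrier is added the change in zero-point energy, the energy that a molecule's vibrations keep even at absolute zero. This step has an electronic barrier of 13.0 kcal/mol; with zero-point energy it stands at 13.7 kcal/mol: a correction of +0.7 kcal/mol. Counted over 40 of the class's steps, the correction has a median of +0.7 kcal/mol; the middle four fifths reach from +0.4 kcal/mol to +1.1 kcal/mol; the step told here lies inside that range. On a further step of the class add 0.7 kcal/mol to the electronic barrier and keep a margin of 0.4 kcal/mol: that held in at least four of five counted steps. Applied here the rule yields 13.7 kcal/mol, the calculation 13.7 kcal/mol; that leaves 0.0 kcal/mol, which is inside the margin. With the geometries unchanged, a better level, ωB97M-V/def2-TZVP, gives this step an electronic barrier of 20.8 kcal/mol.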